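At the reactant end of the path stand two separate molecules, `COC(=O)C(=[N+]=[N-])S(C)(=O)=O` and `C#COC`. The step joins them as `COC(=O)[C:6](S(C)(=O)=O)=[N+:9]=[N-:5].CO[C:7]#[CH:3]>>COC(=O)[C@:6]1(S(C)(=O)=O)[N:9]=[N:5][C:7](OC)=[CH:3]1`. The step drawn here, read from left to right, is a 1,3-dipolar cycloaddition of a diazo compound to an alkyne.

In the diazo compound, C6 carries an ester group and a methylsulfonyl group and is doubly bonded to N9, which bears the formal positive charge. N9 is in turn doubly bonded to the terminal N5, which bears the formal negative charge. In the alkyne, C7 carries the methoxy group, C3 carries a hydrogen atom, and a triple bond joins the two carbons. The drawn product pairs the ends of these two units: C6 is bonded to C3, and N5 is bonded to C7. Two bonds form, C6-C3 and N5-C7, so a five-membered ring closes from C6, N9, N5, C7 and C3. In that ring C6-N9 drops to a single bond, and C3-C7 drops from a triple to a double bond. C6 becomes a ring carbon with four single bonds, and it keeps the ester group and the methylsulfonyl group. The methoxy group stays on C7, and the hydrogen atom stays on C3.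

For the energies along the path, barriers are counted from the complex of the two partners; unless something else is named they are given in electronic energy, in the gas phase, at B3LYP-D3(BJ)/def2-SVP. For the bonds, bond orders are Wiberg bond orders in the IAO basis. The atoms to watch are the two pairs that end up bonded, C6 with C3 and N5 with C7. Across these two pairs, at 25% of the stretch of the path in which the bonds change the electronic energy at B3LYP-D3(BJ)/def2-SVP in the gas phase is 25.2 kcal/mol above the complex of the two partners, with C6-C3 at 2.25 Å (bond order 0.26), N5-C7 at 2.39 Å (0.21).

Where does the transition state lie on this path? The transition state comes at 29% of the stretch of the path in which the bonds change, and judged by how far the bond changes have come, the transition state is early. At the transition state the reacting atoms C6, N9, N5, C7 and C3 form a ring of five atoms. How high does that saddle point stand? The climb comes out as a 25.4 kcal/mol barrier in electronic energy above the complex of the two partners at B3LYP-D3(BJ)/def2-SVP in the gas phase, next to a 28.8 kcal/mol barrier in electronic energy above the complex of the two partners at ωB97M-V/def2-TZVP//B3LYP-D3(BJ)/def2-SVP in the gas phase.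

Do the bonds change together or one after the other? Along the path the bonds change in one stage. C6-C3 reaches half of its change at 42% of the stretch of the path in which the bonds change, and N5-C7 reaches half of its change at 51% of that stretch.

Attention now returns to C3 and C7, the two carbons of the former triple bond, and to C6 and N5, the ends of the diazo unit. With these four atoms in view, at 100% of the stretch of the path in which the bonds change the electronic energy at B3LYP-D3(BJ)/def2-SVP in the gas phase is 39.6 kcal/mol below the complex of the two partners, with C6-C3 at 1.51 Å (bond order 1.03), N5-C7 at 1.52 Å (1.00). The point at 100% of that stretch is not the path's end: its energy stands 7.8 kcal/mol above the minimum at the product end of the path. The calculation gives a -47.4 kcal/mol reaction energy in electronic energy between the minima at the two ends of the path at B3LYP-D3(BJ)/def2-SVP in the gas phase.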